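Which bonds have to be made and broken in `CC(=O)O[C:9](=[CH2:1])[CH-:2][N+:4](C)=[CH2:3]>>CC(=O)O[C:9]1=[CH:2][N:4](C)[CH2:3][CH2:1]1`?

The bond to be made is C3-C1, and none is broken outright: N4-C3 drops to a single bond, C9-C1 drops to a single bond, and C2-C9 rises to a double bond. As drawn, from left to right, this step is a 1,5-electrocyclisation of a C-vinyl azomethine ylide.

Take the reactant atom by atom. It is an open chain of five atoms, C1, C9, C2, N4 and C3, and both ends of that chain are methylene carbons, each with two hydrogens. C1 is double-bonded to C9. C9 bears no hydrogen, and its third bond goes to the oxygen of an acetoxy group. C2 stands between C9 and N4, with single bonds to both, and it bears one hydrogen and the formal negative charge. N4 bears the formal positive charge, a methyl group outside the chain, and its double bond to C3. The molecule is neutral overall, with its two opposite charges on neighbouring atoms. Neither the acetoxy group nor the methyl group on N4 has a bond that changes in the step.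

The product has a five-membered ring of C1, C3, N4, C2 and C9, closed by the new bond between the two methylene ends. Both formal charges are gone: N4 is a neutral ring nitrogen bearing its methyl group, and the one double bond of the ring joins C2, with its hydrogen, to C9, with its acetoxy group.

Barriers from the reactant at its lowest located minimum, in electronic energy, in the gas phase, on geometries optimised at B3LYP-D3(BJ)/def2-SVP. 10.4 kcal/mol at B3LYP/def2-SVP, 10.7 kcal/mol at B3LYP-D3(BJ)/def2-SVP: this step's barrier moves by +0.3 kcal/mol between the two. Its class, 93 steps computed alike, has a median of -0.5 kcal/mol for that change, with eight of ten from -1.0 kcal/mol to +0.1 kcal/mol: this step lies over the upper end of that span. A small median move, -0.5 kcal/mol: what counts on a next step of this class computed alike is the allowance, 0.6 kcal/mol around the barrier at B3LYP/def2-SVP with the median added: it held in eight of ten or more of these steps. On this step itself 10.4 kcal/mol with the median added gives 9.9 kcal/mol, 0.8 kcal/mol from the 10.7 kcal/mol at B3LYP-D3(BJ)/def2-SVP: outside that allowance; without the median added the miss is 0.3 kcal/mol; this step is itself among the 93 steps counted.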